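Groups next to the reacting atoms, for later me, with the step as drawn: `FC(F)[C:3](=[CH2:9])[N-:1][N+:4]#[C:7]c1ccccc1>>FC(F)[C:3]1=[N:1][N:4]=[C:7](c2ccccc2)[CH2:9]1`. On the left, C3 carries a difluoromethyl group, C7 carries a phenyl ring, and C9 is a bare methylene end with two hydrogens. As drawn, from left to right, this step is a 1,5-electrocyclisation of an N-vinyl nitrile imine.

The reactant is an open chain of five heavy atoms, in the order C9, C3, N1, N4, C7, and the difluoromethyl and phenyl groups are its two branches. C9 is double-bonded to C3. C3 is singly bonded to N1, which holds the formal negative charge. N1 is singly bonded to N4, which holds the formal positive charge, and N4 is triple-bonded to C7. The two ends of the chain are therefore C9 and C7, both carbons. C7 has two neighbours as drawn, N4 and a carbon of the phenyl ring. C3 has three: C9, N1 and the carbon of the difluoromethyl group. The molecule is neutral overall, and this is one molecule reacting alone: nothing comes in and nothing leaves.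

Four bonds are in play. C7-C9 forms and joins the two chain ends. C3-C9 drops to a single bond. N1-C3 rises to a double bond. C7-N4 goes from triple to double as drawn.

The product is a neutral five-membered ring of C3, N1, N4, C7 and C9, with both formal charges gone; C9 is now a ring methylene between C3 and C7, C3 keeps the difluoromethyl group and C7 the phenyl ring.

Both barriers are electronic energies in the gas phase, counted from the reactant at its lowest located minimum, on geometries from B3LYP-D3(BJ)/def2-SVP. From B3LYP-D3(BJ)/def2-SVP to ωB97M-V/def2-TZVP this step's barrier goes from 18.2 kcal/mol to 13.9 kcal/mol: by -4.3 kcal/mol. That move has a median of -3.3 kcal/mol in its class (99 steps computed alike) and runs from -4.6 kcal/mol to -2.9 kcal/mol in eight of ten: this step lies inside that span. What to allow for on a next step of this class computed alike: 1.3 kcal/mol around the barrier at B3LYP-D3(BJ)/def2-SVP with the class's median added, as in eight of ten or more of these steps. On this step itself 18.2 kcal/mol with the median added gives 14.9 kcal/mol, 1.0 kcal/mol from the 13.9 kcal/mol at ωB97M-V/def2-TZVP: within that allowance; taken as it is, the barrier at B3LYP-D3(BJ)/def2-SVP misses that at ωB97M-V/def2-TZVP by 4.3 kcal/mol; this step is itself among the 99 steps counted.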